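How much of a barrier hangs on the shape of a six-membered ring that stands only at the transition state?

Draw the starting material: `CO[C:5](=[CH2:7])[O:2][CH2:3]/[CH:4]=[CH:9]/C(F)(F)F`. C5 carries a methoxy group, O2 and a double bond to the end carbon C7. O2 ties C5 to a chain of three carbons, C3, C4 and C9, with a double bond between C4 and C9 and a trifluoromethyl group on C9. The two carbons to join are C7 and C9, one at each end of the molecule. Nothing leaves and nothing comes in: one molecule goes to one molecule.

On the boat path the change is `CO[C:5](=[CH2:7])[O:2][CH2:3]/[CH:4]=[CH:9]/C(F)(F)F>>CO[C:5]([CH2:7][C@H:9](C(F)(F)F)[CH:4]=[CH2:3])=[O:2]`, and on the chair path it is `CO[C:5](=[CH2:7])[O:2][CH2:3]/[CH:4]=[CH:9]/C(F)(F)F>>CO[C:5]([CH2:7][C@@H:9](C(F)(F)F)[CH:4]=[CH2:3])=[O:2]`. Go through the bonds with a pencil. C7-C9 forms and O2-C3 breaks. C5-O2 rises to a double bond, and C3-C4 rises to a double bond. C7-C5 drops to a single bond, and C4-C9 drops to a single bond. In the product, C5 is the carbon of a methyl ester, with O2 as its carbonyl oxygen and the methoxy group still in place. C9 now bears the trifluoromethyl group, a vinyl group made of C4 and C3, and the methylene C7 that leads to the ester. The two products as drawn are mirror images, but the handedness shown at C9 is arbitrary: each path gives both in equal amounts.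

Both paths change exactly this list of bonds, and what separates them is a name. The reacting atoms C7, C5, O2, C3, C4 and C9 form a ring of six atoms at the transition state, a boat on one path and a chair on the other. That leaves three things to ask. How far apart are the reacting atoms in each structure? Do the two paths end at the same energy? Which shape carries the lower barrier, and by how much?

Start with the boat. The optimised structure has C7-C9 at 2.49 Å and O2-C3 at 1.84 Å at the boat transition state. Its counterpart on the other path has C7-C9 at 2.40 Å and O2-C3 at 1.82 Å at the chair transition state. Distances alone say little about progress, and a bond needs a yardstick: here the bond orders are of Wiberg's kind, in the IAO basis, at B3LYP-D3(BJ)/def2-SVP. Next, what the two structures have in common. The two paths are about the same in the O2-C3 distance, the share of its change in bond order that C7-C9 has made and the share of its change in bond order that O2-C3 has made, all at the transition state. As for where they stand on the way from reactant to product, the transition state is early in both paths. Set the two reacting bonds of the boat side by side and O2-C3 is further along than C7-C9 at the boat transition state.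

Now for energies. What follows is electronic energy at ωB97M-V/def2-TZVP on geometries from B3LYP-D3(BJ)/def2-SVP in the gas phase wherever nothing else is named, with each barrier counted from the reactant at its lowest located minimum. Take the end of the road before the climb: the reaction energy in electronic energy between the separate, relaxed molecules of the two sides at ωB97M-V/def2-TZVP//B3LYP-D3(BJ)/def2-SVP in the gas phase on the boat path, -37.1 kcal/mol, and that on the chair path, -37.1 kcal/mol, are about the same. And the climb itself? Going from the boat path to the chair path lowers the barrier in electronic energy above the reactant at its lowest located minimum at ωB97M-V/def2-TZVP//B3LYP-D3(BJ)/def2-SVP in the gas phase by 3.1 kcal/mol, from 29.1 kcal/mol to 26.0 kcal/mol. On these barriers, the chair path is favoured over the boat path, of the paths computed. For a second reading, the barrier in electronic energy above the reactant at its lowest located minimum at B3LYP-D3(BJ)/def2-SVP in the gas phase on the boat path, 23.6 kcal/mol, is higher than that on the chair path, 21.0 kcal/mol.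

Back to the geometries, and to the new bond between the two carbon ends. C7-C9 at the chair transition state, 2.40 Å, is shorter than that bond at the boat transition state, 2.49 Å. Does the barrier go along with the C7-C9 distance at the transition state? In this pair the lower barrier in electronic energy above the reactant at its lowest located minimum at ωB97M-V/def2-TZVP//B3LYP-D3(BJ)/def2-SVP in the gas phase goes with the shorter C7-C9 distance at the transition state.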